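Two bonds have to form and two have to break in `CC[S:5](=O)CC.C1CC1[C:8](=[O:6])[O:1][OH:9]>>CC[S:5](=O)(CC)=[O:9].C1CC1[C:8]([OH:6])=[O:1]`: S5-O9 and H9-O6 form, O9-H9 and O9-O1 break. As drawn, from left to right, this step is an oxidation of a sulfoxide to a sulfone by a peracid. The barrier is computed for the neutral sulfoxide and the neutral peracid in the gas phase, so it gives no rate, and this step alone does not show how a sulfoxide compares with its sulfide.

Here, partner A is `CC[S:5](=O)CC`, which bears S5, and partner B is `[O:6]=[C:8]([O:1][OH:9])C1CC1`, which bears O1, H9, O6, C8 and O9. S5 carries two ethyl groups and one oxygen, and O9 arrives as a further oxygen. In partner B, O9 holds H9 and is joined to O1, and O1 is joined to C8, which is double-bonded to O6. Partner B also carries a three-membered carbon ring. That ring is attached to C8. H9 has to pass from O9 to O6, and the drawn product has the double bond on the other oxygen, so O1-C8 rises to a double bond and C8-O6 drops to a single bond. Which of the four bonds moves first? Does the hydrogen travel with the oxygen, or does it wait?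

What does the saddle point look like? The two breaking bonds start from O9-H9 at 0.99 Å at the reactant end of the path and O9-O1 at 1.43 Å. The saddle point itself shows S5-O9 at 2.15 Å and H9-O6 at 1.69 Å and O9-H9 at 1.00 Å and O9-O1 at 1.79 Å at the transition state.

How far has each bond come in that structure? Charges are IAO charges and bond orders are Wiberg bond orders in the IAO basis, at B3LYP-D3(BJ)/def2-SVP. O9-O1 has covered 46% of the way to its product bond order at the transition state, and S5-O9 has covered 29% of the way to its product bond order. H9-O6 has covered 12% of the way to its product bond order, and O9-H9 has covered 5% of the way to its product bond order. Now the sequence along the path: along the path S5-O9 lags behind O9-O1, and along the path S5-O9 changes before H9-O6. For the hydrogen, along the path H9-O6 and O9-H9 change together. Along the path the bonds change in one stage. Where between the two ends does the saddle point lie? The four forming and breaking bonds have made 23% of their change in bond order on average at the transition state, and the transition state is early.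

Which partner gives electrons on the way there? Partner A has given up 0.40 e of charge at the transition state, and partner B has taken up 0.40 e of charge at the transition state.

How high is the barrier? The setting, unless another is named: free energy (harmonic, 1 atm), ωB97M-V/def2-TZVP//B3LYP-D3(BJ)/def2-SVP, the gas phase, with a barrier measured from the complex of the two partners. The calculation finds a 22.5 kcal/mol barrier in free energy (harmonic, 1 atm) above the complex of the two partners at ωB97M-V/def2-TZVP//B3LYP-D3(BJ)/def2-SVP in the gas phase.

What does it cost, in electronic energy, to bend each partner into its saddle-point shape, and what comes back from their contact? The electronic distortion energy of partner B at B3LYP-D3(BJ)/def2-SVP in the gas phase, 22.1 kcal/mol, is larger than that of partner A, 3.0 kcal/mol. The 3.0 kcal/mol of electronic energy to distort partner A, the 22.1 kcal/mol of electronic energy to distort partner B and the electronic interaction energy of -20.9 kcal/mol between them add up to the barrier of 4.2 kcal/mol in electronic energy above the separated molecules at B3LYP-D3(BJ)/def2-SVP in the gas phase.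

Where does the step end? The computed path closes with a reaction energy of -75.8 kcal/mol in free energy (harmonic, 1 atm) between the minima at the two ends of the path at ωB97M-V/def2-TZVP//B3LYP-D3(BJ)/def2-SVP in the gas phase.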